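`C1C[N+:5]([O-:3])=[CH:2]C1.C/[CH:8]=[CH:4]/C>>C[C@@H:8]1[C@H:2]2CCC[N:5]2[O:3][C@H:4]1C`

`C1C[N+:5]([O-:3])=[CH:2]C1.C/[CH:8]=[CH:4]/C(F)(F)F>>C[C@@H:8]1[C@H:2]2CCC[N:5]2[O:3][C@H:4]1C(F)(F)F`

One class holds both reactions shown: taken from left to right as drawn, either one is a 1,3-dipolar cycloaddition of a nitrone to an alkene.

The same nitrone stands on the left-hand side of the methyl member and of the trifluoromethyl member: a five-membered ring of three methylene carbons, C2 and N5, with a double bond between C2 and N5. N5 carries a positive charge and is bonded to O3, which carries a negative charge. Beside the nitrone, the methyl member has an alkene with a methyl group on each of its carbons, C8 and C4. The trifluoromethyl member has an alkene with a methyl group on C8 and a trifluoromethyl group on C4. The right-hand side of each reaction is one uncharged molecule with two rings. Two bonds are new there: C2-C8 forms and O3-C4 forms. C2-N5 drops to a single bond, and C8-C4 drops to a single bond. The new ring has five atoms, C2, C8, C4, O3 and N5, and it shares C2 and N5 with the old ring. The one group changed is on C4: methyl in the methyl member, trifluoromethyl in the trifluoromethyl member. On the left-hand side it is on an alkene carbon; on the right-hand side it is on the ring carbon bonded to O3 and C8. C4 has bonds that change, so on both sides the group stands directly on such an atom.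

Gas phase and electronic energy are common to the four reaction energies; the same structures, those optimised at B3LYP-D3(BJ)/def2-SVP, are used at both levels; reaction energies are ranked with their signs, the more negative being the lower, and not ranked at 1.0 kcal/mol or less apart; either member's reaction energy is a difference between the separate, relaxed molecules of the two sides: right-hand side less left-hand side.

At M06-2X/def2-TZVP the methyl member shows a reaction energy of -32.5 kcal/mol, the trifluoromethyl member one of -31.0 kcal/mol: a difference of 1.5 kcal/mol, and the methyl member lies lower.

For the reaction energy at ωB97M-V/def2-TZVP the calculation returns -34.5 kcal/mol for the methyl member and -32.9 kcal/mol for the trifluoromethyl member; the difference comes to 1.6 kcal/mol, and the lower value belongs to the methyl member.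

On paper, the trifluoromethyl member's reaction forwards and the methyl member's backwards add up to an exchange, whose energy is the trifluoromethyl member's reaction energy less the methyl member's.

Putting ωB97M-V/def2-TZVP in place of M06-2X/def2-TZVP shifts the methyl member's reaction energy by -2.0 kcal/mol and the trifluoromethyl member's by -1.9 kcal/mol; the difference reads +1.5 kcal/mol at M06-2X/def2-TZVP and +1.6 kcal/mol at ωB97M-V/def2-TZVP and so changes by 0.1 kcal/mol.

For 534 counted pairs from 643 reactions of the class, a reaction energy shifts by 1.7 kcal/mol in the median, a difference by 0.3 kcal/mol (sizes only); eight in ten differences change by 0.6 kcal/mol at most; 381 pairs can be ranked at M06-2X/def2-TZVP, and at ωB97M-V/def2-TZVP the ranking is unchanged in 357, reversed in none and lost, as too close, in 24; this pair is one of the pairs counted for the class.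

For a pair of the class that was not counted, the difference at ωB97M-V/def2-TZVP can be put equal to the one at M06-2X/def2-TZVP, a rule that is off by 0.6 kcal/mol or less eight times out of ten; of the 381 ranked pairs the ranking survives in 357; one reaction energy alone shifts by 1.7 kcal/mol in the median, at least double the 0.3 kcal/mol of a difference; the accuracy of either level is not what these counts test.

For this pair the rule is off by 0.1 kcal/mol, a miss within the 0.6 kcal/mol that covers eight pairs in ten; the ranking is the same both times: the methyl member lies lower at M06-2X/def2-TZVP and at ωB97M-V/def2-TZVP.

How often such an estimate holds was counted on some computed cases of the class; for further cases it may hold less often.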